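Question: what are the barrier of the step `Cc1csc(C(=O)/[CH:9]=[CH:5]/c2cc(OC)cc(c2)OC)c1.C1[CH:6]=[CH:3][CH:4]=[CH:7]1>>O(C)c1cc([C@@H:5]2[C@@H:9](C(c3scc(c3)C)=O)[C@@H:6]3C[C@H:7]2[CH:4]=[CH:3]3)cc(c1)OC` and the lengths of the two forming bonds at its transition state?

The forecaster thought that the ketone would polarise the alkene and make C5 its electrophilic end. C9 next to the carbonyl should be less electrophilic. It reasoned that C5-C7 would be clearly shorter than C9-C6 at the transition state. The forecaster was given the drawings, the bonds that change, the method and what was asked, and no number. The forecaster expected the dimethoxyphenyl ring on C5 to temper this with some benzylic stabilisation. It reasoned that the methoxy groups would donate little from their meta positions and leave C5 electrophilic. The forecaster judged that the thienyl ring would donate into the carbonyl and make the ketone a weaker acceptor than a simple alkyl ketone. The forecaster inferred one length for each forming bond from this picture.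

For the barrier the forecaster reasoned from a simple enone with cyclopentadiene. The forecaster argued that the aryl group on C5 would raise the barrier because it would lose conjugation at the transition state. It argued that dispersion between the partners would stabilise them before reaction and that this gain would be only partly retained at the transition state. The forecaster assumed that no catalyst would help polarise the carbonyl in the gas phase. The forecaster concluded with one value for the barrier.

As drawn, the step is a Diels-Alder reaction. As drawn, C5-C7 and C9-C6 form. C5-C9 falls to a single bond, C7-C4 and C3-C6 each drop to a single bond, and C4-C3 becomes double. In the product, C5, C9, C6, C3, C4 and C7 form a ring, and a methylene group bridges C6 and C7.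

Now the calculation. The source of the coordinates and energies is a neural network potential, OrbMol v2. The potential stands in for ωB97M-V/def2-TZVPD. A small network trained on related steps at the potential's target DFT level corrected both geometries and energies. For the energies, numbers mean gas-phase electronic energy, counted from the complex of the two partners. The step has a barrier that comes to 19.0 kcal/mol. The blind guess of 19.0 kcal/mol for the barrier was right to the printed digit. For the step as a whole there is a -18.6 kcal/mol reaction energy from start to end of the path. The start is one located arrangement of the partners, in one conformer, which need not be the lowest.

Next come the bonds themselves. GFN2-xTB yielded charges and Wiberg bond orders. The two forming bonds show a bond order of 0.38 for C5-C7 in the transition structure and a bond order of 0.27 for C9-C6. In the alkene of the substrate, the saddle point has a bond order of 1.40 for C5-C9. In the ring of the cyclopentadiene, the same structure has a bond order of 1.42 for C7-C4, a bond order of 1.41 for C4-C3 and a bond order of 1.47 for C3-C6.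

The distances complete the answer. The product has a C5-C7 distance of 1.57 Å at the path's end and a C9-C6 distance of 1.57 Å at the product end. The computed saddle point has C5-C7 measuring 2.10 Å. The forecast of 2.11 Å for C5-C7 was 0.01 Å too long. The other forming bond appears with C9-C6 at 2.29 Å at the saddle point. The forecast of 2.40 Å for C9-C6 turned out 0.11 Å too long. The carbonyl group on the alkene lies under the diene (endo), and the other approach is not told here.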